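Exam question: trace the reaction drawn below along its path, from the structures through the transition state to the reaction energy.

The reaction as drawn is `c1ccc([CH:1]=[N+:9]=[N-:2])cc1.COC[C:6]#[CH:5]>>COC[C:6]1=[CH:5][C@H:1](c2ccccc2)[N:9]=[N:2]1`. The left-hand partner is a diazo compound, `[N-:2]=[N+:9]=[CH:1]c1ccccc1`. A phenyl ring and one hydrogen sit directly on C1, and C1 is bonded to N9, the central nitrogen, which bears the formal positive charge. N9 is bonded in turn to the terminal N2, which bears the formal negative charge. The other partner is a terminal alkyne, `[CH:5]#[C:6]COC`. C5 carries one hydrogen, and C6 carries a methoxymethyl group, whose methylene stands between C6 and the ether oxygen.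

On the right stands `COC[C:6]1=[CH:5][C@H:1](c2ccccc2)[N:9]=[N:2]1`. Two bonds form, C1-C5 and N2-C6, and a ring of five atoms closes: C1, C5, C6, N2 and N9. C1 still holds its hydrogen and its phenyl ring and is a stereocentre as drawn. C5 keeps its hydrogen, and C6 keeps the methoxymethyl group. C1-N9 drops to a single bond. C5-C6 is a triple bond on the left and a double bond on the right. N2 and N9 are drawn with a double bond on both sides, and neither carries a formal charge on the right.

The step drawn here, read from left to right, is a 1,3-dipolar cycloaddition of a diazo compound to an alkyne. The path has a single stage.

Two conventions apply to the path. What follows is electronic energy at B3LYP-D3(BJ)/def2-SVP in the gas phase, with each barrier counted from the complex of the two partners, wherever nothing else is named. Also, bond orders are Wiberg bond orders in the IAO basis.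

Where does the transition state lie? The transition state lies at 31% of the stretch of the path in which the bonds change.

How high does that saddle point stand? The calculation gives a 16.3 kcal/mol barrier at B3LYP-D3(BJ)/def2-SVP in the gas phase, in electronic energy, above the complex of the two partners. Beside it stands an 18.4 kcal/mol barrier at ωB97M-V/def2-TZVP//B3LYP-D3(BJ)/def2-SVP in the gas phase, in electronic energy, above the complex of the two partners.

How far have the forming bonds come at the transition state? Early or late is judged here by the bond orders: on average the two forming bonds have come 27% of their way at the transition state (early under 40%, late over 60%), which makes it early; the place on the way, in per cent of the stretch, is a second measure.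

The atoms to look at next are C1 and C5, and then N2 and C6. 52% of the way along the stretch of the path in which the bonds change, the electronic energy at B3LYP-D3(BJ)/def2-SVP in the gas phase lies 8.6 kcal/mol above the complex of the two partners; C1-C5 measures 1.94 Å (bond order 0.64), N2-C6 measures 2.12 Å (0.51).

The same two pairs of atoms, C1 with C5 and N2 with C6, are the ones to read again further along. 96% of the way along that stretch, the energy lies at -32.0 kcal/mol; C1-C5 measures 1.54 Å (bond order 0.98), N2-C6 measures 1.58 Å (0.96).

At 96% of that stretch the path is not yet at its end: the energy there lies 13.3 kcal/mol above the minimum at the product end of the path. The step as a whole has a -45.3 kcal/mol reaction energy at B3LYP-D3(BJ)/def2-SVP in the gas phase, in electronic energy, between the minima at the two ends of the path.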